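Start with what is drawn: `Fc1ccc(N2[CH2:9][CH:3]=[CH:5][CH2:1]2)cc1>>Fc1ccc(-n2[cH:9][cH:3][cH:5][cH:1]2)cc1.[H][H]`. Which groups sit on the reacting atoms? C9 and C1 are the two ring carbons bonded to the ring nitrogen, and that nitrogen also carries a fluorophenyl group. Each of the two carbons holds a hydrogen that reacts: H9 on C9 and H1 on C1. What stands next to them? C3 is joined to C9, C5 is joined to C1, and C3 and C5 share the double bond of the ring. On the right you find the fluorophenyl group still on the ring nitrogen, and beside that molecule a free molecule of dihydrogen. So H9-C9 and C1-H1 break, and H9-H1 forms.

As drawn, from left to right, this step is a loss of dihydrogen from a five-membered ring (a 1,4-elimination across the ring).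

What stays open? How high is the saddle point on the way there? From which point do you count it? And how far does that number move when you vary the level or the medium?

For this case, unless the sentence names something else, read every energy as electronic energy at ωB97M-V/def2-TZVP on geometries from B3LYP-D3(BJ)/def2-SVP in the gas phase and every barrier as measured from the reactant at its lowest located minimum. So how high is it? This step faces a barrier that comes to 54.4 kcal/mol above the reactant at its lowest located minimum, in electronic energy at ωB97M-V/def2-TZVP//B3LYP-D3(BJ)/def2-SVP in the gas phase.

Where else can the count begin? You have one reactant molecule here, and the path has a minimum of its own at its reactant end. Take that minimum as your zero, and you read a barrier that comes to 54.4 kcal/mol above the minimum at the reactant end of the path, in electronic energy at ωB97M-V/def2-TZVP//B3LYP-D3(BJ)/def2-SVP in the gas phase.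

Now hold the structures and vary the level. What does each level give? Keeping the structures of the saddle point and of the minima on both sides as B3LYP-D3(BJ)/def2-SVP gave them, the barrier in electronic energy above the reactant at its lowest located minimum in the gas phase is 53.6 kcal/mol at B3LYP-D3(BJ)/def2-SVP, 55.4 kcal/mol at B3LYP-D3(BJ)/6-31G(d), 55.8 kcal/mol at M06-2X/6-311+G(d,p) and 54.4 kcal/mol at ωB97M-V/def2-TZVP. And what is the shift against the level of the geometries? With B3LYP-D3(BJ)/def2-SVP as the reference, B3LYP-D3(BJ)/6-31G(d)//B3LYP-D3(BJ)/def2-SVP gives a barrier, counted from the reactant at its lowest located minimum, that is 1.8 kcal/mol higher, in electronic energy in the gas phase. Likewise, with B3LYP-D3(BJ)/def2-SVP as the reference, M06-2X/6-311+G(d,p)//B3LYP-D3(BJ)/def2-SVP gives a barrier, counted from the reactant at its lowest located minimum, that is 2.2 kcal/mol higher, in electronic energy in the gas phase.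

Last comes the medium, with four continuum settings to go through. Where does the barrier go once a continuum surrounds the molecule? The barrier, counted from the reactant at its lowest located minimum, moves by 0.2 kcal/mol on the way from the gas phase into a conductor-like polarizable continuum model of toluene, at B3LYP-D3(BJ)/def2-SVP, in electronic energy: the two values count as about the same. Next, the barrier, counted from the reactant at its lowest located minimum, moves by 0.3 kcal/mol on the way from the gas phase into the SMD (solvation model based on density) continuum model of toluene, at B3LYP-D3(BJ)/def2-SVP, in electronic energy: the two values count as about the same. Then, the barrier, counted from the reactant at its lowest located minimum, moves by 0.4 kcal/mol on the way from the gas phase into a conductor-like polarizable continuum model of acetonitrile, at B3LYP-D3(BJ)/def2-SVP, in electronic energy: the two values count as about the same. Finally, the barrier, counted from the reactant at its lowest located minimum, moves by 0.1 kcal/mol on the way from the gas phase into the SMD (solvation model based on density) continuum model of acetonitrile, at B3LYP-D3(BJ)/def2-SVP, in electronic energy: the two values count as about the same.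

And where does the step lead? The step has a reaction energy of 8.7 kcal/mol between the minima at the two ends of the path, in electronic energy at B3LYP-D3(BJ)/def2-SVP in the gas phase. It also has a reaction energy of 8.7 kcal/mol between the minima at the two ends of the path, in electronic energy at ωB97M-V/def2-TZVP//B3LYP-D3(BJ)/def2-SVP in the gas phase.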